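Bonds to break and bonds that change order in `FC(F)(F)[C:1]1=[C:3](c2ccc(Cl)cc2)[C@H:5]2CC[C@@H:4]1[C:8]2=[O:2]>>[O+:2]#[C-:8].FC(F)(F)[C:1]1=[CH:4]CC[CH:5]=[C:3]1c1ccc(Cl)cc1`: C5-C8, C4-C8, C5-C3, C1-C4, C3-C1 and C8-O2. Nothing forms between atoms that start apart. C5-C8 and C4-C8 break, and that releases C8 with O2 as carbon monoxide. C5-C3 rises to a double bond, C1-C4 rises to a double bond, and C3-C1 drops to a single bond. C8-O2 is drawn as a double bond on the left and a triple bond on the right.

Reading the left side: C8 is the carbonyl carbon, bridging C4 and C5 across a six-membered ring that holds C1, C3, C4, C5 and two methylene carbons. C1 carries the trifluoromethyl group and C3 the chlorophenyl group. On the right that six-membered ring remains, now without the bridge.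

As drawn, from left to right, this step is a cheletropic loss of carbon monoxide from a cyclic ketone to a diene.

The saddle point and the minima on both sides were optimised at B3LYP-D3(BJ)/def2-SVP, and every other level in these notes is a single point on those structures. How high is the barrier at the geometry's own level? What separates the two sides? How far does each number differ from level to level?

Ground rule for these notes: energies are given in electronic energy at B3LYP-D3(BJ)/def2-SVP in the gas phase, unless something else is named, and a barrier is counted from the reactant at its lowest located minimum. The optimised saddle point carries a barrier in electronic energy above the reactant at its lowest located minimum at B3LYP-D3(BJ)/def2-SVP in the gas phase that comes to 36.3 kcal/mol. Between the ketone and the two products stands a 12.7 kcal/mol reaction energy in electronic energy between the separate, relaxed molecules of the two sides at B3LYP-D3(BJ)/def2-SVP in the gas phase.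

Now the same functional with another basis set. That single point gives a barrier in electronic energy above the reactant at its lowest located minimum at B3LYP-D3(BJ)/def2-TZVP//B3LYP-D3(BJ)/def2-SVP in the gas phase that comes to 33.4 kcal/mol. For the two sides it has a 6.5 kcal/mol reaction energy in electronic energy between the separate, relaxed molecules of the two sides at B3LYP-D3(BJ)/def2-TZVP//B3LYP-D3(BJ)/def2-SVP in the gas phase. As for the shift, in electronic energy in the gas phase, the change from B3LYP-D3(BJ)/def2-SVP to B3LYP-D3(BJ)/def2-TZVP//B3LYP-D3(BJ)/def2-SVP lowers the barrier, counted from the reactant at its lowest located minimum, by 2.9 kcal/mol.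

Next comes a level with another functional and another basis set. Here the saddle point carries a barrier in electronic energy above the reactant at its lowest located minimum at M06-2X/6-31G(d)//B3LYP-D3(BJ)/def2-SVP in the gas phase that comes to 37.5 kcal/mol. The two sides are separated by a 10.7 kcal/mol reaction energy in electronic energy between the separate, relaxed molecules of the two sides at M06-2X/6-31G(d)//B3LYP-D3(BJ)/def2-SVP in the gas phase. In electronic energy in the gas phase, the change from B3LYP-D3(BJ)/def2-SVP to M06-2X/6-31G(d)//B3LYP-D3(BJ)/def2-SVP raises the barrier, counted from the reactant at its lowest located minimum, by 1.2 kcal/mol.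

A third functional comes with the basis set of the second level in these notes. Its single point has a barrier in electronic energy above the reactant at its lowest located minimum at ωB97M-V/def2-TZVP//B3LYP-D3(BJ)/def2-SVP in the gas phase that comes to 38.9 kcal/mol. Ketone and products stand apart by an 8.2 kcal/mol reaction energy in electronic energy between the separate, relaxed molecules of the two sides at ωB97M-V/def2-TZVP//B3LYP-D3(BJ)/def2-SVP in the gas phase. In electronic energy in the gas phase, the change from B3LYP-D3(BJ)/def2-SVP to ωB97M-V/def2-TZVP//B3LYP-D3(BJ)/def2-SVP raises the barrier, counted from the reactant at its lowest located minimum, by 2.6 kcal/mol.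

The last functional appears with two basis sets. With the Pople-style set the calculation has a barrier in electronic energy above the reactant at its lowest located minimum at ωB97X-D/6-311+G(d,p)//B3LYP-D3(BJ)/def2-SVP in the gas phase that comes to 41.4 kcal/mol, alongside an 11.6 kcal/mol reaction energy in electronic energy between the separate, relaxed molecules of the two sides at ωB97X-D/6-311+G(d,p)//B3LYP-D3(BJ)/def2-SVP in the gas phase. For this one, in electronic energy in the gas phase, the change from B3LYP-D3(BJ)/def2-SVP to ωB97X-D/6-311+G(d,p)//B3LYP-D3(BJ)/def2-SVP raises the barrier, counted from the reactant at its lowest located minimum, by 5.1 kcal/mol. With the other set the saddle point carries a barrier in electronic energy above the reactant at its lowest located minimum at ωB97X-D/def2-TZVP//B3LYP-D3(BJ)/def2-SVP in the gas phase that comes to 41.4 kcal/mol, alongside a 10.8 kcal/mol reaction energy in electronic energy between the separate, relaxed molecules of the two sides at ωB97X-D/def2-TZVP//B3LYP-D3(BJ)/def2-SVP in the gas phase. And for that one, in electronic energy in the gas phase, the change from B3LYP-D3(BJ)/def2-SVP to ωB97X-D/def2-TZVP//B3LYP-D3(BJ)/def2-SVP raises the barrier, counted from the reactant at its lowest located minimum, by 5.1 kcal/mol.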